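A: Here is the step as drawn: `c1c2c(ccc1)cc(cc2)Nc1ccc(cc1)[C@H]([C:2](C)C)n1cncn1.N#C[CH:6]=[CH2:4]>>c1nn(cn1)[C@H](c1ccc(Nc2cc3c(cc2)cccc3)cc1)[C:2]([CH2:4][CH:6]C#N)(C)C`. C2 is the radical centre and carries two methyl groups. Its third neighbour is a stereogenic carbon that bears a triazole ring and an aryl ring with a secondary amine on it. C4 is a methylene end, and C6 carries the cyano group.

B: Which bonds change?

A: C2-C4 forms, and C4-C6 falls to a single bond. The drawing shows no bond that breaks. The drawing shows an attack of a carbon radical on an alkene with an acceptor group.

B: What would one anticipate from the structures alone?

A: The forecaster reasoned that the two methyl groups would make the radical nucleophilic, and that charge transfer to the acrylonitrile should lower the barrier. It thought the aryl group and the triazole ring next to C2 would hamper the approach of the alkene. It reasoned that the acrylonitrile would have to give up contacts with the aromatic rings and the amine hydrogen to reach C2, and that this should add to the barrier. It judged the step clearly exothermic and expected an early transition state with a long forming bond.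

B: What does the saddle point look like?

A: The saddle point shows a C2-C4 distance of 2.30 Å in the transition state, beside C4-C6 measuring 1.36 Å at the saddle point. The guess of 2.31 Å for C2-C4 came out 0.01 Å too long.

B: And C4-C6 on either side of it?

A: The calculation returns a C4-C6 separation of 1.33 Å at the start of the path and a C4-C6 distance of 1.49 Å in the path's last minimum.

B: What is the barrier?

A: Energies are gas-phase electronic energy, counted from the partners' complex. Behind both energies and geometries stands OrbMol v2, a neural network potential. For this step the calculation arrives at a barrier that comes to 4.8 kcal/mol. The blind forecast of 8.0 kcal/mol for the barrier came out 3.2 kcal/mol too high. The start is one located arrangement of the partners, in one conformer, which need not be the lowest.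

B: Where does the step finish?

A: The balance of the whole step is a reaction energy of -24.5 kcal/mol between the path's two minima. The potential stands in for ωB97M-V/def2-TZVPD.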